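Start with the drawing, `C[C@@H]1[N:3]([CH3:5])[CH2:1]1>>C[C@@H]1[N+:3]([CH2-:5])=[CH:1]1.[H][H]`, and ask what sits on or next to the atoms that react. A hydrogen-hydrogen bond forms, two carbon-hydrogen bonds break and a carbon-nitrogen single bond becomes a double bond: this pattern the step shares with the other members of its class, steps that start from one molecule, all from two public data sets, all recomputed at one level. Of a structure only the changing bonds, and which of them have an atom in common, decide on membership; 7 non-hydrogen atoms is the largest member's size.

What are you looking at? The reactant `C[C@H]1[CH2:1][N:3]1[CH3:5]` is a single neutral molecule, a three-membered ring of one nitrogen and two carbons. Which groups sit where? N3 carries a methyl group, whose carbon is C5 and one of whose hydrogens is H5. Next to N3 in the ring stands C1, a methylene carbon, one of whose hydrogens is H1. The third ring atom, joined to both N3 and C1, is a carbon that bears one hydrogen and a further methyl group.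

Which bonds change? C5-H5 breaks and C1-H1 breaks, and H1-H5 forms, all in the same step. The two hydrogens depart as a hydrogen molecule, `[H][H]`. What is new in the other product, `[CH2-:5][N+:3]1=[CH:1][C@@H]1C`? As drawn, a carbon-nitrogen double bond now lies inside the three-membered ring, C1 bears a single hydrogen, N3 a formal positive charge, and C5, now a methylene end, a formal negative charge.

B3LYP-D3(BJ)/def2-SVP for energies, geometries and harmonic frequencies alike, an ideal gas at 298.15 K and 1 atm; in this class one molecule passes through the saddle point, and barriers count from the minimum at the reactant end of the path. To the electronic barrier are added the changes in zero-point energy and thermal enthalpy and the entropy term, which is minus the temperature times the change in entropy. In electronic energy the barrier is 80.8 kcal/mol, in free energy 75.0 kcal/mol: this step's correction comes to -5.8 kcal/mol. Among 40 steps of this class the correction runs from -6.7 kcal/mol to -4.6 kcal/mol in four cases of five, with -5.8 kcal/mol as its median; the step told here lies inside that range. On a further step of the class take 5.8 kcal/mol off the electronic barrier and keep a margin of 1.2 kcal/mol: that held in at least four of five counted steps. Here: 75.0 kcal/mol with the median correction, 75.0 kcal/mol by the calculation: 0.0 kcal/mol apart, inside the margin. B3LYP-D3(BJ)/def2-SVP puts this step's electronic barrier too low: on the same geometries ωB97M-V/def2-TZVP gives 89.1 kcal/mol.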